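The bonds to be made and broken in `CO[C:1](=[CH2:2])[O:5][CH2:7][C:8](c1ccccc1)=[CH2:4]>>CO[C:1]([CH2:2][CH2:4][C:8](c1ccccc1)=[CH2:7])=[O:5]` are C2-C4, which forms, and O5-C7, which breaks. As drawn, from left to right, this step is a Claisen-type [3,3]-sigmatropic rearrangement of an allyl vinyl or allyl aryl ether, sulfide or amine. The six atoms C2, C1, O5, C7, C8 and C4 make up the chain that links both ends of the new bond, with the methoxy group on C1 and the phenyl ring on C8. In the same step C1-O5 rises to a double bond and C7-C8 rises to a double bond; C2-C1 drops to a single bond and C8-C4 drops to a single bond. At the saddle point the reacting atoms form a ring of six atoms, in a boat shape.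

How high is that saddle point? Which of the numbers that can be quoted for it goes with which kind of energy, and from which zero is each one counted?

For the discussion that follows, unless the sentence names something else, read every energy as electronic energy at ωB97M-V/def2-TZVP on geometries from B3LYP-D3(BJ)/def2-SVP in the gas phase and every barrier as measured from the reactant at its lowest located minimum. On that footing the step faces a 26.0 kcal/mol barrier above the reactant at its lowest located minimum, in electronic energy at ωB97M-V/def2-TZVP//B3LYP-D3(BJ)/def2-SVP in the gas phase.

Zero-point energy is the vibrational energy that a molecule retains even in its lowest vibrational state. With this term included, the calculation arrives at a 24.6 kcal/mol barrier above the reactant at its lowest located minimum, in electronic energy with zero-point energy at ωB97M-V/def2-TZVP//B3LYP-D3(BJ)/def2-SVP in the gas phase. At B3LYP-D3(BJ)/def2-SVP in the gas phase, electronic energy with zero-point energy in place of electronic energy lowers the barrier, counted from the reactant at its lowest located minimum, by 1.4 kcal/mol. Enthalpy is the next kind of energy, and here the step shows a 24.4 kcal/mol barrier above the reactant at its lowest located minimum, in enthalpy at ωB97M-V/def2-TZVP//B3LYP-D3(BJ)/def2-SVP in the gas phase. At B3LYP-D3(BJ)/def2-SVP in the gas phase, enthalpy in place of electronic energy lowers the barrier, counted from the reactant at its lowest located minimum, by 1.6 kcal/mol. Free energy comes next, as a 25.5 kcal/mol barrier above the reactant at its lowest located minimum, in free energy (harmonic, 1 atm) at ωB97M-V/def2-TZVP//B3LYP-D3(BJ)/def2-SVP in the gas phase. At B3LYP-D3(BJ)/def2-SVP in the gas phase, free energy (harmonic, 1 atm) in place of electronic energy moves the barrier, counted from the reactant at its lowest located minimum, by 0.5 kcal/mol: the two values count as about the same. The treatment of low modes is the next term to vary, and it brings a 25.0 kcal/mol barrier above the reactant at its lowest located minimum, in free energy (low modes after Grimme, 1 atm) at ωB97M-V/def2-TZVP//B3LYP-D3(BJ)/def2-SVP in the gas phase. At B3LYP-D3(BJ)/def2-SVP in the gas phase, free energy (low modes after Grimme, 1 atm) in place of electronic energy moves the barrier, counted from the reactant at its lowest located minimum, by 1.0 kcal/mol: the two values count as about the same. A change of standard state then gives a 25.5 kcal/mol barrier above the reactant at its lowest located minimum, in free energy (harmonic, 1 M) at ωB97M-V/def2-TZVP//B3LYP-D3(BJ)/def2-SVP in the gas phase. With both the low modes and the standard state changed, the computed value is a 25.0 kcal/mol barrier above the reactant at its lowest located minimum, in free energy (low modes after Grimme, 1 M) at ωB97M-V/def2-TZVP//B3LYP-D3(BJ)/def2-SVP in the gas phase.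

From where does the count begin? Only one molecule takes part, so the count has no pair of partners to start from. The path itself offers a starting point of its own, and the count from there yields a 26.0 kcal/mol barrier above the minimum at the reactant end of the path, in electronic energy at ωB97M-V/def2-TZVP//B3LYP-D3(BJ)/def2-SVP in the gas phase.

Where does the step lead? The step has a reaction energy of -37.0 kcal/mol between the minima at the two ends of the path, in electronic energy at ωB97M-V/def2-TZVP//B3LYP-D3(BJ)/def2-SVP in the gas phase. The same step has a reaction energy of -36.1 kcal/mol between the minima at the two ends of the path, in electronic energy at B3LYP-D3(BJ)/def2-SVP in the gas phase.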